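Let us put on the board what the forecaster could see, and what not. It had the two drawn structures, the list of changing bonds, the level and the medium. It had no number from the calculation. The reactant is `C[CH:6]1CC[C:8]1(N)[OH:1]`, the product is `C[CH2:6]CC[C:8](N)=[O:1]`.

We read the drawings ourselves. In the reactant C8 is a ring carbon that bears the amino group and the hydroxyl group, whose atoms are O1 and H1. C6 is the neighbouring ring carbon, and it bears the methyl group. The ring has four carbons. In the product the ring is open and the chain carries a primary amide group. Between the two pictures C6-C8 breaks, O1-H1 breaks, and C6-H1 forms. The bond C8-O1 rises to a double bond. The reacting atoms O1, C8, C6 and H1 make a ring of four atoms at the transition state.

Now the forecast. The forecaster reasoned that a hydrogen handed over within so small a ring of atoms would be costly, and that this tightness should set the height of the barrier. It expected several features to pull that height down. Opening the four-membered ring should release energy as the ring bond lengthens. The forecaster thought that the amino group would stabilise the developing carbonyl group, and that it would weaken the ring bond in the reactant. The methyl group was mistakenly thought to help C6 carry some negative character as it accepts the hydrogen; methyl is a weak donor and usually destabilises a carbanion. The forecaster judged that a product so much below the reactant should keep the transition state from being late. It also reasoned that a transfer in a ring of four atoms would force the hydrogen to sit about equally between its two partners. From this the forecaster concluded that the transition state would be central. The bond from O1 to H1 should then be stretched beyond a normal hydroxyl bond, and the new bond from C6 to H1 should still be long.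

What does the saddle point look like? The geometry shows C6-H1 at 1.87 Å and O1-H1 at 1.03 Å and C6-C8 at 2.52 Å at the transition state. To go on we need our conventions: the charges are IAO charges and the bond orders are of Wiberg's kind, in the IAO basis, at B3LYP-D3(BJ)/def2-SVP on the data set's geometries. On the ring bond, C6-C8 has made 73% of its change in bond order at the transition state. On the bond from oxygen to hydrogen, O1-H1 has made 27% of its change in bond order. On the new bond to carbon, C6-H1 has made 18% of its change in bond order. We set two of them side by side: the bond order of C6-C8 at the transition state, 0.26, is smaller than that of O1-H1, 0.63. The calculation also gives a bond order of 1.18 for C8-O1 at the transition state. The charges at the two carbons are worth a line on the board: we find a charge of -0.45 e on C6 and a charge of 0.42 e on C8. For the whole picture, on average the three forming and breaking bonds stand at 39% of their change in bond order.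

Now we need energies, and a convention for them: barriers are counted from the reactant as the data set optimised it on its own; unless something else is named they are given in electronic energy, in the gas phase, at B3LYP-D3/TZVP. The energies are the RGD1 data set's own, at B3LYP-D3/TZVP; the set assigned the saddle point to this reaction with a trained classifier and reports no path followed from it at a DFT level; bond orders and charges are ours, at B3LYP-D3(BJ)/def2-SVP on the data set's geometries. The calculation gives a 53.7 kcal/mol barrier in electronic energy at B3LYP-D3/TZVP in the gas phase (above the reactant as the data set optimised it on its own). For the two sides it gives a reaction energy in electronic energy at B3LYP-D3/TZVP in the gas phase (between the molecules of the two sides, each as the data set optimised it on its own) that comes to -34.3 kcal/mol. For the way back it gives a reverse barrier in electronic energy at B3LYP-D3/TZVP in the gas phase (above the product as the data set optimised it on its own) that comes to 87.9 kcal/mol.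

We go through the verdicts one at a time. On the barrier: the blind forecast of 47.0 kcal/mol for the barrier in electronic energy at B3LYP-D3/TZVP in the gas phase (above the reactant as the data set optimised it on its own) was 6.7 kcal/mol too low. On the position of the transition state: the blind forecast that the transition state would be central does not hold: this is an early transition state. On the forming bond: the blind forecast of 1.48 Å for C6-H1 at the transition state was 0.39 Å too short. On the hydroxyl bond: the forecast of 1.22 Å for O1-H1 was 0.19 Å too long.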